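Student: What happens in `c1ccc([N-:5][N+:8]#[CH:6])cc1.COC(=O)[CH:9]=[CH2:1]>>COC(=O)[C@H:9]1[N:5](c2ccccc2)[N:8]=[CH:6][CH2:1]1`, how high is its barrier, and what does its transition state look like?

Tutor: On seeing these structures the forecaster pictured a linear dipole meeting an alkene, and it reasoned that the ester group would draw density out of the double bond. It expected the unsubstituted carbon C1 to be the electrophilic site.

Before we follow that thought further, let us read the drawing together. The step drawn here, read from left to right, is a 1,3-dipolar cycloaddition of a nitrile imine to an alkene. Partner A is `[CH:6]#[N+:8][N-:5]c1ccccc1`, which bears N5, C6 and N8, and partner B is `[CH2:1]=[CH:9]C(=O)OC`, which bears C1 and C9. In partner A, N8 stands between N5 and C6, and N5 carries the phenyl group. In partner B, C9 carries the ester group and C1 is the methylene end. Two bonds form, C6-C1 and N5-C9, so a five-membered ring closes, and N8 is a member of that ring.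

Now back to the forecast. The forecaster reasoned that C6 would be the nucleophilic end of the dipole. It expected C6-C1 to carry the main interaction between the partners and to have come a good way by the transition state. N5-C9 should reach a carbon that would be encumbered by the ester group and less attractive, and the forecaster judged that this contact would stay long. Partner A was thought to be a reactive dipole with a small orbital gap toward this alkene. The forecaster concluded that the barrier above the complex of the two partners should be accessible. It also concluded that the transition state should be early. It pictured long forming bonds, an alkene double bond stretched only a little and a dipole still close to linear.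

Now the calculation. The path has a single stage, and its saddle point has a single imaginary frequency of 315i cm-1.

Start with the contact between the two carbons, where the optimised structure has C6-C1 measuring 2.27 Å at the transition state. The forecast of 2.18 Å for C6-C1 was 0.09 Å too short, which counts as a hit. On the nitrogen side the same structure has N5-C9 measuring 2.66 Å. The forecast of 2.60 Å for N5-C9 was 0.06 Å too short, which counts as a hit. At the other end of the path, the finished ring has C6-C1 measuring 1.51 Å at the product end of the path and N5-C9 measuring 1.47 Å.

With the geometry in hand, we can ask about the energy. Here the level is PBE0-D3(BJ)/def2-TZVP//B3LYP-D3(BJ)/def2-SVP in the gas phase, energies are told in electronic energy and a barrier is measured from the complex of the two partners, save where something else is named. For this step the calculation arrives at a barrier that comes to 3.6 kcal/mol above the complex of the two partners, in electronic energy at PBE0-D3(BJ)/def2-TZVP//B3LYP-D3(BJ)/def2-SVP in the gas phase. The blind forecast of 9.5 kcal/mol for the barrier in electronic energy above the complex of the two partners at PBE0-D3(BJ)/def2-TZVP//B3LYP-D3(BJ)/def2-SVP in the gas phase was 5.9 kcal/mol too high. The complete step has a -59.4 kcal/mol reaction energy between the minima at the two ends of the path, in electronic energy at PBE0-D3(BJ)/def2-TZVP//B3LYP-D3(BJ)/def2-SVP in the gas phase.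

What does the saddle point cost each partner? Each one must change shape to get there, and the electronic distortion energy of partner B at B3LYP-D3(BJ)/def2-SVP in the gas phase, 2.5 kcal/mol, is smaller than that of partner A, 6.9 kcal/mol. The distorted pair then has an electronic interaction energy of -14.3 kcal/mol between the two distorted partners at the transition state at B3LYP-D3(BJ)/def2-SVP in the gas phase.

Next come the orbitals of the separated partners, and the pair to look at is the HOMO of partner A at -5.9 eV at B3LYP-D3(BJ)/def2-SVP and the LUMO of partner B at -1.4 eV at B3LYP-D3(BJ)/def2-SVP. The gap from the HOMO of partner A to the LUMO of partner B at B3LYP-D3(BJ)/def2-SVP, 4.5 eV, is smaller than the gap from the HOMO of partner B to the LUMO of partner A at B3LYP-D3(BJ)/def2-SVP, 6.1 eV.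

We turn to the electrons and the bonds. By bond order is meant the Wiberg bond order in the IAO basis, by charge the IAO charge, at B3LYP-D3(BJ)/def2-SVP. How much charge crosses between the partners? Partner A has given up 0.09 e of charge at the transition state, and partner B has taken up 0.09 e of charge at the transition state. At the carbon end of partner A, the comparison is C6 with a charge of -0.18 e at the reactant end of the path beside C6 with a charge of -0.12 e at the transition state. At its nitrogen end, the comparison is N5 with a charge of -0.23 e at the reactant end of the path beside N5 with a charge of -0.19 e at the transition state.

Now the bonds themselves. The two forming contacts show C6-C1 with a bond order of 0.27 and N5-C9 with a bond order of 0.13. The bonds already present in the partners show C6-N8 with a bond order of 2.14, N8-N5 with a bond order of 1.45 and C1-C9 with a bond order of 1.65.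

How far has each forming bond come? C6-C1 stands at 25% of its change in bond order, and N5-C9 stands at 12% of its change in bond order. The two forming bonds have made 18% of their change in bond order on average. The blind forecast that the transition state would be early holds: the transition state is early.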